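In `O=[C:7]([CH:6]=[N+:4]=[N-:9])[CH2:8]Cc1ccccc1` the carbon C6 carries one hydrogen and the diazo group, whose inner nitrogen N4 bears the formal positive charge and whose terminal nitrogen N9 bears the formal negative charge. C6 is bonded to the carbonyl carbon C7, which also holds the oxygen and the methylene carbon C8. C8 is bonded to a second methylene carbon, and that carbon carries the phenyl ring.

The reaction as drawn is `O=[C:7]([CH:6]=[N+:4]=[N-:9])[CH2:8]Cc1ccccc1>>[N:9]#[N:4].O=[C:7]=[CH:6][CH2:8]Cc1ccccc1`. The step drawn here, read from left to right, is a Wolff rearrangement.

Which bonds break? Two do. C6-N4 breaks, and the unit of N4 and N9 leaves C6 as a separate molecule, dinitrogen, `N#N`. C8-C7 breaks as well.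

Which bond forms? There is one: C8-C6 forms, so the methylene carbon C8 now stands on C6, the atom that held the diazo group.

What becomes of the bonds that stay? C7-C6, drawn single in the reactant, rises to a double bond. N4-N9, drawn double in the reactant, is drawn triple in dinitrogen. The phenyl ring and the second methylene carbon take part in none of these changes.

What do the reacting atoms bear in the organic product? In `O=[C:7]=[CH:6][CH2:8]Cc1ccccc1`, a ketene, C7 now bears just the oxygen and C6, and C6 bears its hydrogen and C8.

Counted from the reactant at its lowest located minimum: electronic energies, gas phase, geometries from B3LYP-D3(BJ)/def2-SVP throughout.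

From B3LYP-D3(BJ)/def2-SVP to ωB97M-V/def2-TZVP this step's barrier goes from 44.0 kcal/mol to 35.2 kcal/mol: by -8.8 kcal/mol. In its class, 103 steps computed alike, the same change comes to -10.2 kcal/mol in the median and to between -11.1 kcal/mol and -8.2 kcal/mol in eight of ten: this step lies inside that span. Add the class's median to a barrier at B3LYP-D3(BJ)/def2-SVP: in eight of ten or more of these steps the sum lay within 2.0 kcal/mol of the barrier at ωB97M-V/def2-TZVP; on a next step of the class allow for as much. For this step too the sum came within the allowance: 33.8 kcal/mol, 1.4 kcal/mol from its barrier at ωB97M-V/def2-TZVP; taken as it is, the barrier at B3LYP-D3(BJ)/def2-SVP misses that at ωB97M-V/def2-TZVP by 8.8 kcal/mol; this step is one of the 103 steps counted.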